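Look at the groups around the reacting atoms in `C[N-:7][N+:1]#[C:8]c1cccc(C#N)c1.C1C[C:2](=[O:4])C1>>C[N:7]1[N:1]=[C:8](c2cccc(C#N)c2)[O:4][C:2]12CCC2`. Partner A is `C[N-:7][N+:1]#[C:8]c1cccc(C#N)c1`, which bears N1, N7 and C8, and partner B is `[O:4]=[C:2]1CCC1`, which bears C2 and O4. In partner A, N7 carries a methyl group and the formal negative charge. Its neighbour N1 carries the formal positive charge and is joined to C8 by a triple bond. C8 bears a benzene ring, and that ring has a cyano group in the meta position. Partner B is a ketone built on a four-membered ring. C2 carries the carbonyl oxygen O4 and two methylene groups of that ring.

As drawn, from left to right, this step is a 1,3-dipolar cycloaddition of a nitrile imine to a carbonyl group.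

Two bonds have to form, C8-O4 and N7-C2, and they close a new ring through N7, N1, C8, O4 and C2. C2 ends up shared by that ring and the old one. O4-C2 drops to a single bond, and C8-N1 is drawn triple on the left and double on the right. That leaves several open questions. Do the new bonds take shape in one go, or does an intermediate lie on the way? How long are they at the top of the climb, and how far have they come? Which partner gives electrons? How high is the barrier, and where does the step end?

In the calculation, the path runs in one stage, over a saddle point with a single imaginary frequency of 326i cm-1. The optimised structure at that point has C8-O4 at 2.09 Å and N7-C2 at 2.17 Å at the transition state. For comparison, the finished ring has C8-O4 measuring 1.37 Å at the product end of the path and N7-C2 measuring 1.47 Å.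

To judge how far each bond has come, a measure beyond length helps: by bond order is meant the Wiberg bond order in the IAO basis, by charge the IAO charge, at B3LYP-D3(BJ)/def2-SVP. The bond order of C8-O4 at the transition state, 0.24, is smaller than that of N7-C2, 0.31. The bonds present from the start show C8-N1 with a bond order of 2.08 at the transition state, O4-C2 with a bond order of 1.58 and N7-N1 with a bond order of 1.36. Taking the new bonds as a pair, the two forming bonds have made 27% of their change in bond order on average, and the saddle point is early.

Now the flow of electrons between the two molecules. Partner A has given up 0.14 e of charge at the transition state, and partner B has taken up 0.14 e of charge at the transition state. The carbon end of partner A carries -0.07 e on C8 at the reactant end of the path and 0.17 e on C8 at the transition state. On the orbital side, the gap from the HOMO of partner A to the LUMO of partner B at B3LYP-D3(BJ)/def2-SVP, 5.5 eV, is larger than the gap from the HOMO of partner B to the LUMO of partner A at B3LYP-D3(BJ)/def2-SVP, 4.7 eV.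

That leaves the height of the climb. The setting, unless another is named: electronic energy, ωB97M-V/def2-TZVP//B3LYP-D3(BJ)/def2-SVP, the gas phase, with a barrier measured from the complex of the two partners. The calculation gives a 13.1 kcal/mol barrier above the complex of the two partners, in electronic energy at ωB97M-V/def2-TZVP//B3LYP-D3(BJ)/def2-SVP in the gas phase. A solvent model can be tried on the same step: the barrier, counted from the complex of the two partners, rises by 1.2 kcal/mol on the way from the gas phase into the SMD (solvation model based on density) continuum model of acetonitrile, at B3LYP-D3(BJ)/def2-SVP, in electronic energy. At the close of the step stands a reaction energy of -49.9 kcal/mol between the minima at the two ends of the path, in electronic energy at ωB97M-V/def2-TZVP//B3LYP-D3(BJ)/def2-SVP in the gas phase.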